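Which groups sit on the reacting atoms? The step is drawn as `C=C[C:9]#[N+:6][O-:3].CO[C:7]#[CH:1]>>C=C[c:9]1[n:6][o:3][c:7](OC)[cH:1]1`. As drawn, from left to right, this step is a 1,3-dipolar cycloaddition of a nitrile oxide to an alkyne.

In `C=C[C:9]#[N+:6][O-:3]`, C9 carries a vinyl group and is triply bonded to N6, which bears a formal positive charge; O3, bonded to N6, bears a formal negative charge. In `CO[C:7]#[CH:1]`, C7 carries a methoxy group through its oxygen, C1 carries one hydrogen, and a triple bond joins C7 and C1.

What stands on the other side? The single product `C=Cc1cc(OC)on1` is an isoxazole, a ring of five atoms with no formal charge.

Which bonds are gone, and which are new? Every pair of atoms bonded in the reactants is still bonded in the product. C9-N6 and C1-C7, triple bonds in the reactants, are ring bonds in the product. C9-C1 and O3-C7 are new on the product side, and each links one reactant to the other.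

The energies are electronic, in the gas phase; only the level of the energy changes: the geometries are those of B3LYP-D3(BJ)/def2-SVP; each reaction energy is taken between the separate, relaxed molecules of the two sides. From M06-2X/def2-TZVP to ωB97M-V/def2-TZVP this step's reaction energy goes from -89.8 kcal/mol to -95.0 kcal/mol: the reaction energy shifts by -5.2 kcal/mol. Among the 231 steps counted for this class, the same change of level shifts the reaction energy by -4.8 kcal/mol in the median, by -5.4 kcal/mol to -3.9 kcal/mol in eight of ten; among those counted, this step lies inside that span. On a further step of the class, its reaction energy at M06-2X/def2-TZVP less 4.8 kcal/mol stands for the one at ωB97M-V/def2-TZVP, with a margin of 0.9 kcal/mol, as far as that span reaches from the median; what the margin covers is the shift's spread among the counted steps, not the error of either level. Worked on this step, -89.8 kcal/mol less 4.8 kcal/mol makes -94.6 kcal/mol; the calculation at ωB97M-V/def2-TZVP has -95.0 kcal/mol, 0.4 kcal/mol away, inside the margin.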